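Which bonds change in `FC(F)(F)C(F)(F)[C:2](COC/[CH:7]=[CH:8]/[CH:3]=[CH2:1])=[CH2:5]>>FC(F)(F)C(F)(F)[C@@:2]12COC[C@H:7]1[CH:8]=[CH:3][CH2:1][CH2:5]2`, and what does the calculation give for the barrier of this step? The step drawn here, read from left to right, is an intramolecular Diels-Alder reaction.

Two bonds have to be made, C1-C5 and C7-C2, and none has to be broken outright. C1-C3, C8-C7 and C5-C2 each drop to a single bond, and C3-C8 rises to a double bond.

The reactant `[CH2:1]=[CH:3]/[CH:8]=[CH:7]/COC[C:2](=[CH2:5])C(F)(F)C(F)(F)F` is an open chain with no ring. Its diene runs over four carbons in the order C1, C3, C8, C7. C1 is a methylene end, C3 and C8 each bear one hydrogen, and C7 bears one hydrogen and the tether. The alkene is C5-C2. C5 is a methylene end, and C2 bears no hydrogen: it carries a pentafluoroethyl group and the other end of the tether. That tether runs from C7 through a methylene carbon, an ether oxygen and a second methylene carbon to C2. The diene and the alkene thus belong to one molecule, and both new bonds are made within it.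

In the product `FC(F)(F)C(F)(F)[C@:2]12[CH2:5][CH2:1][CH:3]=[CH:8][C@@H:7]1COC2`, a new six-membered carbocycle holds C1, C3, C8, C7, C2 and C5, and its one double bond is C3-C8. The tether now closes a five-membered ring containing the oxygen atom, and the two rings share the new C7-C2 bond. C2 is a quaternary carbon bearing the pentafluoroethyl group, C7 still bears its hydrogen, and both are stereocentres as drawn. C1 and C5 are ring methylene carbons joined by the other new bond.

The geometries come from B3LYP-D3(BJ)/def2-SVP; the barriers, electronic energies in the gas phase, count from the reactant at its lowest located minimum. -8.8 kcal/mol: by so much this step's barrier moves from B3LYP/def2-SVP, 30.1 kcal/mol, to B3LYP-D3(BJ)/def2-SVP, 21.3 kcal/mol. For that change the class's median is -7.3 kcal/mol over 329 steps computed alike; eight of ten lie between -9.0 kcal/mol and -4.6 kcal/mol; this step lies inside that span. A next step of this class computed alike: its barrier at B3LYP/def2-SVP plus the class's median, give or take 2.7 kcal/mol, is what to expect at B3LYP-D3(BJ)/def2-SVP: it held in eight of ten or more of these steps. Held against this step: the sum, 22.8 kcal/mol, lies 1.5 kcal/mol from the barrier at B3LYP-D3(BJ)/def2-SVP, 21.3 kcal/mol: inside the allowance.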